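`[H]/N=C\[CH:1]=[N:3]\[H].[H]/N=[CH:8]\[NH2:5]`

Groups at the reacting atoms, read off the drawing: C1 has an imine carbon as its neighbour, and C8 carries an imine nitrogen beside the amino nitrogen N5, in `[H]/N=C\[CH:1]=[N:3]\[H].[H]/N=[CH:8]\[NH2:5]>>[H]/N=C\[CH2:1][NH2:3].N=[C:8]=[NH:5]`. A class here gathers steps in which the same bonds change; in this step a carbon-hydrogen bond forms, a hydrogen-nitrogen bond forms, a carbon-hydrogen bond breaks, a hydrogen-nitrogen bond breaks, a carbon-nitrogen single bond becomes a double bond and a carbon-nitrogen double bond becomes a single bond; its fellow members are steps that start from two molecules, from a public data set, recomputed here. For the class it counts which bonds change and which of them share an atom, nothing else in the molecules; no member has more than 9 non-hydrogen atoms.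

The first molecule, `[H]/N=C\[CH:1]=[N:3]\[H]`, is the diimine of glyoxal: two imine groups joined carbon to carbon, with C1 double-bonded to N3 and one hydrogen on each of these two atoms. The second, `[H]/N=[CH:8]\[NH2:5]`, is formamidine: C8 bears H8, a double bond to its imine nitrogen and a single bond to N5, and N5 bears H5 and one further hydrogen. Both transferred hydrogens come from formamidine, and both land on the C1-N3 unit of the diimine. C8-H8 breaks and H8-C1 forms; N5-H5 breaks and H5-N3 forms. C1-N3 drops to a single bond, and N5-C8 rises to a double bond. At the saddle point the reacting atoms form a ring of six. In the product `[H]/N=C\[CH2:1][NH2:3]`, C1 now bears two hydrogens and N3 is an amino nitrogen. The partner `N=[C:8]=[NH:5]` is a carbodiimide: C8 bears no hydrogen and has a double bond to each nitrogen.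

The geometries come from B3LYP-D3(BJ)/def2-SVP; the barriers, electronic energies in the gas phase, count from the separated molecules. The barrier of this step: 36.1 kcal/mol at B3LYP-D3(BJ)/def2-SVP; 46.1 kcal/mol at ωB97M-V/def2-TZVP; the move, +10.0 kcal/mol. Eight of ten of the 33 steps of its class computed alike show a move between +10.0 kcal/mol and +12.0 kcal/mol, with a median of +10.6 kcal/mol: this step lies at the lower edge of that span. For a next step of this class computed alike, add the class's median to its barrier at B3LYP-D3(BJ)/def2-SVP and allow 1.4 kcal/mol either way for the barrier at ωB97M-V/def2-TZVP: the sum lay that near in eight of ten or more of the steps counted. If nothing is added, this step's barrier at B3LYP-D3(BJ)/def2-SVP is 10.0 kcal/mol off the one at ωB97M-V/def2-TZVP; with the median added the sum reads 46.7 kcal/mol and misses by 0.6 kcal/mol: within the allowance. This step is itself among the 33 steps counted.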